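The forecaster could see the drawn structures, the list of bonds that change and the way the energies were to be obtained; it could see no geometry of the saddle point and no energy. The two reactants are the nitrile `CCC#N` and the hydroxylamine `CC(C)NO`, and the whole step reads `CC[C:1]#[N:7].CC(C)[NH:8][OH:6]>>CC/[C:1](=[N:7]/[H])[N@H+:8](C(C)C)[O-:6]`. In the drawings N8-C1 forms, H6-N7 forms and O6-H6 breaks. The triple bond C1-N7 drops to a double bond. The product `[H]/[N:7]=[C:1](/CC)[N@@H+:8]([O-:6])C(C)C` is drawn with a positive formal charge on N8 and a negative one on O6. At the transition state the reacting atoms C1, N7, H6, O6 and N8 make a ring of five atoms.

The forecaster reasoned that a product with separated charges should be poorly stabilised without a medium around it and should lie above the reactants. It reasoned that a transition state for a step of this kind should look like the product. On the barrier the forecaster argued that an aliphatic nitrile should be a weak electrophile, and that the ethyl group would not help. The forecaster thought that the isopropyl group on N8 would add some cost, and that the small ring would force a bent arrangement on the moving hydrogen. The forecaster assumed that the oxygen next to N8 should make that nitrogen a better nucleophile, and that handing H6 over to N7 would spare N7 a bare negative charge. For the geometry the forecaster expected the new bond between N8 and C1 to be close to its length in the product. H6 was expected to sit between O6 and N7, a shade nearer to N7.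

The saddle point and the energies are the RGD1 data set's: electronic energies at B3LYP-D3/TZVP in the gas phase, each side as the set optimised it, each molecule on its own. The set assigned the saddle point to this reaction with a trained classifier and reports no path followed from it at a DFT level. Bond orders (Wiberg, IAO basis) and IAO charges are ours, at B3LYP-D3(BJ)/def2-SVP on the set's geometries.

The optimised saddle point has N8-C1 at 1.85 Å at the transition state. On that heavy-atom distance, the forecast of 1.65 Å for N8-C1 was 0.20 Å too short. The moving hydrogen comes next: the same structure shows H6-N7 at 1.23 Å and O6-H6 at 1.30 Å. The forecast of 1.30 Å for H6-N7 was 0.07 Å too long, which counts as a hit.

The bond orders tell how much of each bond is there. The calculation finds a bond order of 0.51 for N8-C1, beside a bond order of 0.38 for O6-H6. For the two new bonds, the bond order of N8-C1 at the transition state, 0.51, and that of H6-N7, 0.51, are about the same. The old triple bond shows a bond order of 2.29 for C1-N7 at the transition state. Counted as shares of the whole change, on average the three forming and breaking bonds stand at 62% of their change in bond order, and N8-C1, H6-N7 and O6-H6 are about equally far along at the transition state. As to where the saddle point stands between the two sides, the blind forecast that the transition state would be late holds: the saddle point is late.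

Now the energies. The product side comes out with a reaction energy that comes to 10.4 kcal/mol. The way back has a reverse barrier of 7.3 kcal/mol above the product. In the forward direction the computed climb is a barrier of 17.7 kcal/mol above the separate reactants. Against that figure, the blind forecast of 32.0 kcal/mol for the barrier was 14.3 kcal/mol too high.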